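We start at the reactant end of the path, with the two partners side by side on the board and every bond as drawn. Here is the whole step, with labels on the reacting atoms: `C/[N+:8]([O-:1])=[CH:2]/c1ccccc1Cl.C/[CH:4]=[CH:6]\C=O>>C[N:8]1[O:1][C@@H:6](C=O)[C@@H:4](C)[C@H:2]1c1ccccc1Cl`. The step drawn here, read from left to right, is a 1,3-dipolar cycloaddition of a nitrone to an alkene.

Let us read the left side slowly. In `C/[N+:8]([O-:1])=[CH:2]/c1ccccc1Cl` the nitrogen N8 carries a methyl group and a positive formal charge. It is bonded to O1, which carries the negative formal charge, and doubly bonded to C2. C2 holds one hydrogen and a benzene ring with a chlorine on the carbon next to the point of attachment. In `C/[CH:4]=[CH:6]\C=O` the double bond joins C4 and C6; C4 bears a methyl group and C6 bears the formyl group.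

Now the right side, `C[N:8]1[O:1][C@@H:6](C=O)[C@@H:4](C)[C@H:2]1c1ccccc1Cl`. Its ring holds five atoms, O1, N8, C2, C4 and C6, and both formal charges are gone. Two bonds form: C2-C4 and O1-C6. C2-N8 drops to a single bond, and so does C4-C6. N8-O1 is drawn single on both sides. The formyl group, both methyl groups and the chlorinated ring appear unchanged on the right. The transition state on this path is exo, with the formyl group s-cis to the C4-C6 double bond, and its reacting atoms form a ring of five atoms.

We are about to put heights and bond orders on the board, with two conventions. Energies are given in electronic energy at B3LYP-D3(BJ)/def2-SVP in the gas phase and a barrier is counted from the complex of the two partners, unless something else is named. Bond orders are Wiberg bond orders in the IAO basis.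

Where along the stretch in which these bonds change does the transition state lie? The transition state comes at 50% of the stretch of the path in which the bonds change. Our eyes go to C2-C4 and O1-C6 there: 50% of the way along the stretch of the path in which the bonds change, the electronic energy at B3LYP-D3(BJ)/def2-SVP in the gas phase lies 19.3 kcal/mol above the complex of the two partners; C2-C4 measures 2.03 Å (bond order 0.51), O1-C6 measures 2.13 Å (0.34).

How high is the barrier? The calculation gives a barrier of 19.3 kcal/mol at B3LYP-D3(BJ)/def2-SVP in the gas phase, in electronic energy, above the complex of the two partners. Beside it stands a barrier of 22.3 kcal/mol at ωB97M-V/def2-TZVP//B3LYP-D3(BJ)/def2-SVP in the gas phase, in electronic energy, above the complex of the two partners.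

By the bond orders, where does this transition state stand between the two ends of the path? Early or late is judged here by the bond orders: on average the two forming bonds have come 44% of their way at the transition state (early under 40%, late over 60%), which makes it central; the place on the way, in per cent of the stretch, is a second measure.

We stay with C2-C4 and O1-C6 for the next point: 98% of the way along the stretch of the path in which the bonds change, the electronic energy at B3LYP-D3(BJ)/def2-SVP in the gas phase lies 1.8 kcal/mol below the complex of the two partners; C2-C4 measures 1.59 Å (bond order 0.92), O1-C6 measures 1.57 Å (0.86). The point at 98% of that stretch is not the path's end: its energy stands 8.6 kcal/mol above the minimum at the product end of the path. The calculation assigns the step a -10.4 kcal/mol reaction energy at B3LYP-D3(BJ)/def2-SVP in the gas phase, in electronic energy, between the minima at the two ends of the path. B3LYP-D3(BJ)/def2-SVP puts this step's reaction energy too high: on the same geometries ωB97M-V/def2-TZVP gives -20.4 kcal/mol.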